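`[CH:7]#[N+:5][S-:4].FC(F)(F)/[N:8]=[CH:2]/c1ccccc1>>FC(F)(F)[N:8]1[CH:7]=[N:5][S:4][C@H:2]1c1ccccc1`

`FC(F)[C:7]#[N+:5][S-:4].FC(F)(F)/[N:8]=[CH:2]/c1ccccc1>>FC(F)[C:7]1=[N:5][S:4][C@@H:2](c2ccccc2)[N:8]1C(F)(F)F`

The two reactions shown share their class: either one, taken from left to right as drawn, is a 1,3-dipolar cycloaddition of a nitrile sulfide to an imine.

Same in the hydrogen member and the difluoromethyl member: the imine on the left-hand side, with a trifluoromethyl group on N8, a phenyl group and a hydrogen on C2, and a double bond N8-C2. Its partner on that side is a nitrile sulfide, a three-atom chain of C7, N5 and S4, with a triple bond C7-N5, a formal plus on N5 and a formal minus on S4. Each left-hand side is two separate molecules. Each right-hand side is one molecule built on a five-membered ring. Reading round that ring from the nitrogen with the trifluoromethyl group: N8, C7, N5, S4, C2, back to N8.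

New on the right, in both members: two bonds, C7-N8 and S4-C2. No atom or group leaves. C7-N5 is a triple bond on the left and a double bond on the right, and N8-C2 drops to a single bond. The formal charges on N5 and S4 are gone. C2 now carries four different groups.

The one change between the members is the group on C7: a hydrogen in the hydrogen member, a difluoromethyl group, bonded through its own carbon, in the difluoromethyl member. On the left it sits directly on C7, the chain end opposite S4. On the right it sits directly on C7 as well, now a ring atom between N5 and N8. C7 is an atom whose bonds change, in C7-N8 and in C7-N5.

Lower means further towards the negative; at 1.0 kcal/mol or less apart, two reaction energies are too close to call; the same structures, those optimised in the gas phase, are used in both media; either member's reaction energy is a difference between the separate, relaxed molecules of the two sides: right-hand side less left-hand side; only the medium changes; the reaction energies stay electronic and at B3LYP-D3(BJ)/def2-SVP.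

The hydrogen member's reaction energy in the gas phase amounts to -38.8 kcal/mol, the difluoromethyl member's to -40.4 kcal/mol, so that the difluoromethyl member lies 1.6 kcal/mol lower.

For the reaction energy in a conductor-like polarizable continuum model of acetonitrile the calculation returns -35.0 kcal/mol for the hydrogen member and -37.7 kcal/mol for the difluoromethyl member: a difference of 2.7 kcal/mol, and the difluoromethyl member lies lower.

Subtracting the hydrogen member's reaction energy from the difluoromethyl member's gives the energy of a formal exchange: the difluoromethyl member's reaction forwards, the hydrogen member's backwards.

From the gas phase to the conductor-like model of acetonitrile, +3.8 kcal/mol is the shift of the hydrogen member's reaction energy and +2.7 kcal/mol that of the difluoromethyl member's: the difference goes from -1.6 kcal/mol to -2.7 kcal/mol, a change of 1.1 kcal/mol.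

The count for this class covers 67 pairs built from 56 reactions: signs aside, the median is 2.6 kcal/mol for a reaction energy's shift and 1.8 kcal/mol for a difference's change, and 2.4 kcal/mol bounds the change in eight pairs out of ten; a lower member is named in the gas phase in 51 pairs; in the conductor-like model of acetonitrile that member stays lower in 48, gives way in 1, and the call is too close in 2; this pair is part of that count.

Given a further pair from this class, the difference in the gas phase serves as the estimate in the conductor-like model of acetonitrile, to within 2.4 kcal/mol eight times out of ten; the lower member stays the lower in 48 of 51 pairs that can be ranked; single reaction energies are shifted more, but less than twice as much: 2.6 kcal/mol against 1.8 kcal/mol in the median; the 2.4 kcal/mol reflects how the differences scatter, not how accurate the continuum model is.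

Carried over unchanged, this pair's difference would be off by 1.1 kcal/mol, within the 2.4 kcal/mol allowed; and the difluoromethyl member keeps the lower reaction energy from the gas phase to the conductor-like model of acetonitrile.

How often such an estimate holds was counted on some computed cases of the class; for further cases it may hold less often.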